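A: On seeing the structures, the forecaster thought of an alkyl shift from oxygen to nitrogen. Here is the step: `C[N:5]([O:3][CH:1](C)C)[C:2](N)=O>>C[N+:5]([O-:3])([C:2](N)=O)[CH:1](C)C`. The isopropyl carbon C1 sits on O3 in the reactant `C[CH:1](C)[O:3][N:5](C)[C:2](N)=O` and on N5 in the product `CC(C)[N+](C)([O-])C(N)=O`.

B: What must change in the drawing?

A: C1-N5 forms and C1-O3 breaks. O3 and N5 stay joined to each other throughout, so the three reacting atoms make a triangle at the saddle point. In the product N5 carries a formal positive charge and O3 a formal negative one.

B: How did the forecaster get from that triangle to an energy?

A: The forecaster reasoned that C1 would be bound only weakly to both termini while it crosses. It expected C1 to flatten and take on the character of a cation. It thought that nothing in the molecule would offer a low-lying orbital to ease the passage. The forecaster argued that the urea carbonyl on N5 would draw the nitrogen lone pair away, so that N5 should be a poor nucleophile toward C1. The secondary carbon was thought to steady the cationic character somewhat, but the forecaster still expected a very costly step.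

B: And the look of the transition state?

A: The forecaster judged that the product would lie above the reactant, since a positive nitrogen would stand next to the carbonyl. It concluded that the saddle point should look like the product. The forming bond was expected to be fairly short already, and the breaking bond was expected to be stretched to a like or slightly shorter length.

B: Good. Geometry before energy, then. What does the calculation give for the triangle?

A: The calculation gives C1-N5 at 1.96 Å and C1-O3 at 2.05 Å at the transition state. For scale, it has C1-O3 measuring 1.44 Å at the reactant end of the path, and C1-N5 measuring 1.56 Å at the product end of the path.

B: Distances alone say little about bonding. How far have the two bonds changed?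

A: A word on definitions: charges are IAO charges and bond orders are Wiberg bond orders in the IAO basis, at B3LYP-D3(BJ)/def2-SVP. By that count, C1-O3 stands at 80% of its change in bond order at the transition state, while C1-N5 stands at 47% of its change in bond order. The calculation also states that on average the two forming and breaking bonds stand at 64% of their change in bond order.

B: Where does the charge go while C1 crosses?

A: Take the oxygen. The calculation finds O3 with a charge of -0.32 e at the reactant end of the path and then O3 with a charge of -0.62 e at the transition state. For the migrating carbon it finds C1 with a charge of 0.12 e at the reactant end of the path and C1 with a charge of 0.17 e at the transition state.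

B: Is there any stop on the way?

A: According to the calculation, the path has a single stage.

B: Now the energy. What is the convention?

A: It is this: unless something else is named, an energy here is an electronic energy at ωB97M-V/def2-TZVP on geometries from B3LYP-D3(BJ)/def2-SVP in the gas phase, and a barrier is counted from the minimum at the reactant end of the path. The calculation gives a barrier of 77.6 kcal/mol in electronic energy above the minimum at the reactant end of the path at ωB97M-V/def2-TZVP//B3LYP-D3(BJ)/def2-SVP in the gas phase. Between the two ends it gives a reaction energy of 29.3 kcal/mol in electronic energy between the minima at the two ends of the path at ωB97M-V/def2-TZVP//B3LYP-D3(BJ)/def2-SVP in the gas phase.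

B: Then item by item. The position of the saddle point?

A: On the position: the blind forecast that the transition state would be late holds: the saddle point is late.

B: The forming bond?

A: On C1-N5: the blind forecast of 2.00 Å for C1-N5 at the transition state came out 0.04 Å too long, which counts as a hit.

B: The breaking bond?

A: On C1-O3: the forecast of 1.95 Å for C1-O3 came out 0.10 Å too short, which counts as a hit.

B: And the height?

A: On the barrier: the blind forecast of 58.0 kcal/mol for the barrier in electronic energy above the minimum at the reactant end of the path at ωB97M-V/def2-TZVP//B3LYP-D3(BJ)/def2-SVP in the gas phase came out 19.6 kcal/mol too low.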